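`N#CC[C@H:4]([C:3](=[O:1])[O-:8])[N+:7](=O)[O-]`

A: One bond has to break, C3-C4, and none forms in `N#CC[C@H:4]([C:3](=[O:1])[O-:8])[N+:7](=O)[O-]>>N#CC[CH:4]=[N+:7]([O-])[O-].[C:3](=[O:1])=[O:8]`. As drawn, from left to right, this step is a loss of carbon dioxide from a nitroacetate anion.
B: What is attached to each end of that bond?
A: C3 carries O1 and O8, with the minus charge drawn on O8. C4 carries N7, one hydrogen and the methylene that leads to the cyano group. N7 bears two oxygens of its own.
B: What else differs between the two sides of the drawing?
A: O8-C3 rises to a double bond, and C3 stands with O1 and O8 in a neutral molecule on the right. C4-N7 rises to a double bond too, the double bond from N7 to oxygen drops to a single bond, and both oxygens on N7 are drawn with a minus charge there. C4 keeps its hydrogen and the methylene. The drawing gives C4 a defined configuration on the left, and on the right C4 has none.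
B: And the cyano group, and the charge on N7?
A: The cyano group is drawn alike on both sides, and N7 is drawn with a plus charge on both sides.
B: What conventions do we work with from here?
A: The level is B3LYP-D3(BJ)/ma-def2-SVP (with p functions on hydrogen) in a conductor-like polarizable continuum model of water, the energies are given in electronic energy and a barrier is counted from the minimum at the reactant end of the path, unless something else is named; the geometries were optimised in that medium too. Also, the bond orders are of Wiberg's kind, in the IAO basis and the charges are IAO charges.
B: Where do C3-C4 and the energy stand near the start of the stretch in which the bonds change?
A: 4% of the way along the stretch of the path in which the bonds change, the electronic energy at B3LYP-D3(BJ)/ma-def2-SVP (with p functions on hydrogen) in a conductor-like polarizable continuum model of water lies 2.9 kcal/mol above the minimum at the reactant end of the path; C3-C4 measures 1.67 Å (bond order 0.79).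
B: At which place in that stretch does C3-C4 reach the middle of its change?
A: C3-C4 reaches half of its change at 46% of the stretch of the path in which the bonds change.
B: Where does the transition state lie?
A: The transition state comes at 66% of that stretch.
B: How high is it?
A: The transition state carries a 13.5 kcal/mol barrier at B3LYP-D3(BJ)/ma-def2-SVP (with p functions on hydrogen) in a conductor-like polarizable continuum model of water, in electronic energy, above the minimum at the reactant end of the path. Beside it stands a 16.6 kcal/mol barrier at ωB97M-V/def2-TZVP//B3LYP-D3(BJ)/ma-def2-SVP (with p functions on hydrogen) in a conductor-like polarizable continuum model of water, in electronic energy, above the minimum at the reactant end of the path.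
B: How far has C3-C4 come at that point?
A: Early or late is judged here by the bond order: the breaking bond has come 74% of its way at the transition state (early under 40%, late over 60%), which makes it late; the place on the way, in per cent of the stretch, is a second measure. The path runs in one stage.
B: What remains of C3-C4 beyond the transition state?
A: 98% of the way along the stretch of the path in which the bonds change, the electronic energy at B3LYP-D3(BJ)/ma-def2-SVP (with p functions on hydrogen) in a conductor-like polarizable continuum model of water lies 11.5 kcal/mol above the minimum at the reactant end of the path; C3-C4 measures 2.60 Å (bond order 0.05). The point at 98% of that stretch is not the path's end: its energy stands 2.6 kcal/mol above the minimum at the product end of the path. The calculation gives an 8.9 kcal/mol reaction energy at B3LYP-D3(BJ)/ma-def2-SVP (with p functions on hydrogen) in a conductor-like polarizable continuum model of water, in electronic energy, between the minima at the two ends of the path.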